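The groups next to the reacting atoms can be read directly from `CCC[C:3]([CH:5]=[CH2:4])=[CH2:2].CO/[CH:9]=[CH:7]/C#N>>CCC[C:3]1=[CH:5][CH2:4][C@H:9](OC)[C@@H:7](C#N)[CH2:2]1`. C7 bears a cyano group and C9 a methoxy group, and these two carbons share a double bond. In the other molecule, C2 and C4 are methylene ends, and C3, next to C2, bears a propyl group. Both C4-C9 and C2-C7 form; C4-C5, C3-C2 and C9-C7 each drop to a single bond, and C5-C3 rises to a double bond. At the endo transition state, the reacting atoms form a ring of six atoms.

The step drawn here, read from left to right, is a Diels-Alder reaction.

The forecaster reasoned that the cyano group would make C7 a good acceptor (a mistake, as that group makes the far carbon, C9, the acceptor end), and that the methoxy group on C9 would partly cancel this activation. The barrier should therefore lie above that of an alkene carrying only the cyano group and below that of the unactivated parent. It reasoned that the propyl group would help slightly, and that reaching the reactive shape of the diene would cost some energy. The forecaster reasoned that turning two pi bonds into two new single bonds should release much energy, and that losing the push-pull conjugation would offset a part of it. It expected a reaction energy a little less negative than that of the unsubstituted prototype.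

As for the energies, unless something else is named, barriers are counted from the separated molecules and given in electronic energy, in the gas phase, at ωB97M-V/def2-TZVP//B3LYP-D3(BJ)/def2-SVP. The calculation finds a barrier of 26.6 kcal/mol in electronic energy above the separated molecules at ωB97M-V/def2-TZVP//B3LYP-D3(BJ)/def2-SVP in the gas phase. The blind forecast of 21.0 kcal/mol for the barrier in electronic energy above the separated molecules at ωB97M-V/def2-TZVP//B3LYP-D3(BJ)/def2-SVP in the gas phase proved 5.6 kcal/mol too low.

Zero-point energy enters next, with a barrier of 27.6 kcal/mol in electronic energy with zero-point energy above the separated molecules at ωB97M-V/def2-TZVP//B3LYP-D3(BJ)/def2-SVP in the gas phase. Enthalpy brings a barrier of 27.0 kcal/mol in enthalpy above the separated molecules at ωB97M-V/def2-TZVP//B3LYP-D3(BJ)/def2-SVP in the gas phase. In free energy, the climb comes out as a barrier of 40.3 kcal/mol in free energy (harmonic, 1 atm) above the separated molecules at ωB97M-V/def2-TZVP//B3LYP-D3(BJ)/def2-SVP in the gas phase. The treatment of the low modes enters in a barrier of 41.3 kcal/mol in free energy (low modes after Grimme, 1 atm) above the separated molecules at ωB97M-V/def2-TZVP//B3LYP-D3(BJ)/def2-SVP in the gas phase. For a dissolved species, the standard state of a free energy is the reference concentration to which that free energy is referred. On that reference, the calculation arrives at a barrier of 38.4 kcal/mol in free energy (harmonic, 1 M) above the separated molecules at ωB97M-V/def2-TZVP//B3LYP-D3(BJ)/def2-SVP in the gas phase and at a barrier of 39.4 kcal/mol in free energy (low modes after Grimme, 1 M) above the separated molecules at ωB97M-V/def2-TZVP//B3LYP-D3(BJ)/def2-SVP in the gas phase.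

With the saddle point and the minima on both sides kept as optimised at B3LYP-D3(BJ)/def2-SVP, the barrier in electronic energy above the separated molecules in the gas phase comes to 20.4 kcal/mol at B3LYP-D3(BJ)/def2-SVP, 29.3 kcal/mol at B3LYP/6-31G(d), 22.6 kcal/mol at M06-2X/6-31G(d), 26.1 kcal/mol at M06-2X/def2-TZVP and 26.6 kcal/mol at ωB97M-V/def2-TZVP. Taken one at a time, going from B3LYP-D3(BJ)/def2-SVP to B3LYP/6-31G(d)//B3LYP-D3(BJ)/def2-SVP, in electronic energy in the gas phase, raises the barrier, counted from the separated molecules, by 8.9 kcal/mol. Likewise, going from B3LYP-D3(BJ)/def2-SVP to M06-2X/6-31G(d)//B3LYP-D3(BJ)/def2-SVP, in electronic energy in the gas phase, raises the barrier, counted from the separated molecules, by 2.2 kcal/mol. In the same way, going from B3LYP-D3(BJ)/def2-SVP to M06-2X/def2-TZVP//B3LYP-D3(BJ)/def2-SVP, in electronic energy in the gas phase, raises the barrier, counted from the separated molecules, by 5.7 kcal/mol.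

Among the continuum models, at B3LYP-D3(BJ)/def2-SVP, in electronic energy, a conductor-like polarizable continuum model of acetonitrile in place of the gas phase moves the barrier, counted from the separated molecules, by 0.7 kcal/mol: the two values count as about the same, and at B3LYP-D3(BJ)/def2-SVP, in electronic energy, the SMD (solvation model based on density) continuum model of acetonitrile in place of the gas phase moves the barrier, counted from the separated molecules, by 0.2 kcal/mol: the two values count as about the same. Likewise, at B3LYP-D3(BJ)/def2-SVP, in electronic energy, a conductor-like polarizable continuum model of toluene in place of the gas phase moves the barrier, counted from the separated molecules, by 0.4 kcal/mol: the two values count as about the same, and at B3LYP-D3(BJ)/def2-SVP, in electronic energy, the SMD (solvation model based on density) continuum model of toluene in place of the gas phase moves the barrier, counted from the separated molecules, by 0.5 kcal/mol: the two values count as about the same.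

The path ends with a reaction energy that comes to -31.9 kcal/mol in electronic energy between the minima at the two ends of the path at ωB97M-V/def2-TZVP//B3LYP-D3(BJ)/def2-SVP in the gas phase. The geometry's own level has a reaction energy that comes to -28.0 kcal/mol in electronic energy between the minima at the two ends of the path at B3LYP-D3(BJ)/def2-SVP in the gas phase. The two sides also show a reaction energy that comes to -42.1 kcal/mol in electronic energy between the separate, relaxed molecules of the two sides at ωB97M-V/def2-TZVP//B3LYP-D3(BJ)/def2-SVP in the gas phase. The blind forecast of -36.0 kcal/mol for the reaction energy in electronic energy between the separate, relaxed molecules of the two sides at ωB97M-V/def2-TZVP//B3LYP-D3(BJ)/def2-SVP in the gas phase proved 6.1 kcal/mol too high.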